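In `Fc1cccc([C:2]#[N+:8][O-:3])c1.COC(=O)[C:4]#[C:9]C(F)(F)F>>COC(=O)[c:4]1[c:2](-c2cccc(F)c2)[n:8][o:3][c:9]1C(F)(F)F`, the bonds to be made are C2-C4 and O3-C9, and none has to be broken outright. As drawn, from left to right, this step is a 1,3-dipolar cycloaddition of a nitrile oxide to an alkyne. In the nitrile oxide, C2 is triply bonded to N8, and N8 is singly bonded to O3; N8 carries a positive formal charge and O3 a negative one. Besides N8, C2 bears a phenyl ring with a fluorine atom meta to the point of attachment, and O3 bears nothing further. In the alkyne, C4 and C9 are joined by a triple bond. C4 bears a methyl ester group through its carbonyl carbon, and C9 bears a trifluoromethyl group; neither alkyne carbon carries a hydrogen. The two molecules combine one to one, and no atom is lost. The labels pair the ends of the two molecules: C2, the carbon with the aryl group, is joined to C4, the carbon with the ester group, and O3 is joined to C9, the carbon with the trifluoromethyl group. At the saddle point, C2, N8, O3, C9 and C4 form a ring of five atoms. C2-N8 drops from a triple to a double bond, and C4-C9 drops from a triple to a double bond in the same step. The product is an uncharged five-membered ring of three carbons, one nitrogen and one oxygen, in which C2 bears the aryl group, C4 the ester group and C9 the trifluoromethyl group. Both barriers are electronic energies in the gas phase, counted from the separated molecules, on geometries from B3LYP-D3(BJ)/def2-SVP. 4.2 kcal/mol at B3LYP-D3(BJ)/def2-SVP, 7.4 kcal/mol at B3LYP-D3(BJ)/def2-TZVP: this step's barrier moves by +3.2 kcal/mol between the two. The class's own record, 107 steps computed alike: a median move of +2.8 kcal/mol, eight of ten from +2.2 kcal/mol to +3.7 kcal/mol: this step lies inside that span. For a next step of this class computed alike: add the class's median to the barrier at B3LYP-D3(BJ)/def2-SVP and allow for 0.9 kcal/mol: so near the sum came to the barrier at B3LYP-D3(BJ)/def2-TZVP in eight of ten or more of these steps. Tried on this step: 7.0 kcal/mol expected, 7.4 kcal/mol found at B3LYP-D3(BJ)/def2-TZVP: off by 0.4 kcal/mol, inside the allowance.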